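Notes to self, reading the groups at the reacting atoms off the drawing: in `[CH:8]#[N+:4][CH2-:9].CC(C)(C)C(=O)[CH:3]=[CH2:6]>>CC(C)(C)C(=O)[C@@H:3]1[CH2:9][N:4]=[CH:8][CH2:6]1`, C3 carries a hydrogen and the carbonyl group of a tert-butyl ketone, and its neighbour C6 is a methylene end. As drawn, from left to right, this step is a 1,3-dipolar cycloaddition of a nitrile ylide to an alkene.

Left side, two molecules. The nitrile ylide `[CH:8]#[N+:4][CH2-:9]` is a chain of three heavy atoms: C8 with one hydrogen, triple-bonded to N4, and N4 singly bonded to C9, a methylene carbon. Its formal charges are plus on N4 and minus on C9. The alkene `[CH2:6]=[CH:3]C(=O)C(C)(C)C` is a ketone with a tert-butyl group on one side of its carbonyl carbon and the double bond C6-C3 on the other.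

The right side is one neutral molecule, `CC(C)(C)C(=O)[C@H:3]1[CH2:6][CH:8]=[N:4][CH2:9]1`, with a five-membered ring of C3, C9, N4, C8 and C6. The new bond C8-C6 joins the hydrogen-bearing end of the ylide to the methylene end of the alkene. The new bond C9-C3 joins the methylene end of the ylide to the carbon with the carbonyl group. C6-C3 drops to a single bond. The triple bond of the ylide is gone, and the ring has a carbon-nitrogen double bond in its place. C3 is a stereocentre in the product, with the carbonyl group as its substituent on the ring.

A reaction energy is the difference between the separate, relaxed molecules of the two sides; all energies are electronic energies in the gas phase; the two levels differ in how the energy is computed, not in the structures: the geometries are those of B3LYP-D3(BJ)/def2-SVP. This step's reaction energy is -70.4 kcal/mol at B3LYP-D3(BJ)/def2-SVP and -66.2 kcal/mol at B3LYP-D3(BJ)/def2-TZVP; that is a shift of +4.2 kcal/mol. Among the 262 steps counted for this class, the shift has its median at +4.9 kcal/mol; +4.1 kcal/mol to +5.8 kcal/mol holds eight of ten; this step, one of those counted, lies inside that span. Given a further step of the class, the class's rule gives that step's reaction energy at B3LYP-D3(BJ)/def2-TZVP as the one at B3LYP-D3(BJ)/def2-SVP plus 4.9 kcal/mol, give or take 0.9 kcal/mol, as far as that span reaches from the median; that margin is on the change of level alone. For this step the rule yields -70.4 kcal/mol plus 4.9 kcal/mol, that is -65.5 kcal/mol; at B3LYP-D3(BJ)/def2-TZVP the calculation gives -66.2 kcal/mol, 0.7 kcal/mol away, inside the margin. B3LYP-D3(BJ)/def2-TZVP puts this step's reaction energy too high: on the same geometries ωB97M-V/def2-TZVP gives -76.8 kcal/mol.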